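`F[C:3]([CH:4]=[CH2:2])=[CH2:8].COC(=O)[C:6](F)=[CH2:1]`

Six atoms make up the ring in which the bonds change: C8, C3, C4 and C2 from the diene, C1 and C6 from the alkene. The whole reaction as drawn, for reference: `F[C:3]([CH:4]=[CH2:2])=[CH2:8].COC(=O)[C:6](F)=[CH2:1]>>COC(=O)[C@:6]1(F)[CH2:8][C:3](F)=[CH:4][CH2:2][CH2:1]1`.

The diene is `C=CC(=C)F`, labelled `F[C:3]([CH:4]=[CH2:2])=[CH2:8]`. It's butadiene with one fluorine on an inner carbon: C8 is a methylene end double-bonded to C3, C3 carries the fluorine, C4 carries a hydrogen, and C2 is the other methylene end, double-bonded to C4. The alkene is `C=C(F)C(=O)OC`, labelled `COC(=O)[C:6](F)=[CH2:1]`. C1 is a bare methylene end. C6, its double-bond partner, carries a fluorine and the methyl ester group, with the ester's carbonyl carbon bonded straight to C6. Both substituents of the alkene therefore sit on a reacting carbon, and the diene's fluorine sits on C3, right next to the end C8.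

Now the bonds. C2-C1 forms, joining the two unsubstituted methylene ends. C8-C6 forms, joining the diene end beside the fluorine to the alkene carbon with the ester. C4-C3 rises to a double bond. C2-C4 drops to a single bond, C3-C8 drops to a single bond, and C1-C6 drops to a single bond. The transition state has the shape endo, with the ester's carbonyl group s-cis to the reacting C1-C6 double bond.

The product is `COC(=O)[C@@]1(F)CCC=C(F)C1`, labelled `COC(=O)[C@:6]1(F)[CH2:8][C:3](F)=[CH:4][CH2:2][CH2:1]1`: a six-membered carbon ring, a cyclohexene, running C6, C8, C3, C4, C2, C1 and back to C6. The ring's one double bond lies between C3 and C4, and the diene's fluorine stays on C3, on that double bond. C6 is now a quaternary ring carbon holding the second fluorine and the methyl ester group, and it is the one stereocentre drawn. C8 is a ring methylene between C6 and C3, with one ring carbon separating the two fluorine-bearing carbons. C2 and C1 are two adjacent ring methylenes.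

43 reactions that we have computed ourselves make up a card of this reaction's class: each, as drawn, a Diels-Alder reaction, each with a path that joins its two ends; all of them are computed here along the path that puts the dienophile's carbonyl, cyano or nitro group endo (under the diene, towards its two inner carbons) and places the carbon that bears it 1,3 to the diene's substituted carbon on the new ring, and pair a 2-substituted open-chain diene with a 1,1-disubstituted alkene. The level is ωB97M-V/def2-TZVP//B3LYP-D3(BJ)/def2-SVP in the gas phase, the energies are electronic, and a barrier counts from the separated molecules. The card's barriers have a median of 16.9 kcal/mol; eight of ten lie between 14.4 kcal/mol and 19.2 kcal/mol. Tried on its own members, each left out in turn, the median of the others misses the calculated barrier by 1.6 kcal/mol on the mean; 63% of these estimates lie within two kcal/mol. This reaction's own estimate, made without it, is 16.9 kcal/mol. Calculated, the barrier is 19.9 kcal/mol. That lies over the upper end of the span of the card's middle eight tenths. At 3.0 kcal/mol too low, the estimate's miss is larger than the card's mean error of 1.6 kcal/mol. At the saddle point, C2-C1: between 1.98 Å and 2.11 Å in eight of ten of the card's reactions, 2.04 Å by the card's estimate, 2.09 Å in the calculation; C8-C6: between 2.44 Å and 2.68 Å in eight of ten of the card's reactions, 2.56 Å by the card's estimate, 2.43 Å in the calculation. By how far its bonds have changed, this is an early transition state.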